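`C[C:6]#[CH:5].C1COC([S:7][OH:1])O1>>C/[CH:6]=[CH:5]/[S@:7](C1OCCO1)=[O:1]`

`C[C:6]#[CH:5].C1CCC([S:7][OH:1])C1>>C/[CH:6]=[CH:5]/[S@:7](C1CCCC1)=[O:1]`

Each of the two reactions drawn here, read from left to right, is a syn addition of a sulfenic acid to an alkyne over five centres, giving the vinyl sulfoxide.

The single change between the two structures is the group on S7 of the sulfenic acid: a 1,3-dioxolan-2-yl ring in the 1,3-dioxolan-2-yl member, a cyclopentyl ring in the cyclopentyl member. Both rings are five-membered; the first holds two oxygens and three carbons, the second five carbons. In each member the ring is bound to sulfur through one ring carbon, which in the 1,3-dioxolan-2-yl member stands between the two ring oxygens. The other reactant is propyne in both members: its terminal carbon C5 carries one hydrogen, and its inner carbon C6 carries the methyl group. Each sulfenic acid has S7 bonded to its ring and to O1, and O1 bears the hydrogen H1. In both members C5-S7 forms, C6-H1 forms and O1-H1 breaks, in the same step, and the triple bond C6-C5 becomes a double bond. The changed group stands directly on S7, an atom that gains a bond. The products are vinyl sulfoxides: S7 is bound to C5, to its ring and to O1, drawn with a sulfur-oxygen double bond, and the methyl group and S7 stand trans across C6-C5.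

The zero of both barriers is the separated molecules; which barrier is the lower is said only for gaps over 1.0 kcal/mol; all barriers here come from one level, B3LYP-D3(BJ)/def2-SVP, in the gas phase; one set of geometries, from B3LYP-D3(BJ)/def2-SVP, serves both kinds of energy, and the harmonic frequencies come from there too; a free energy here means 298.15 K and an ideal gas at 1 atm for every molecule; at the saddle point the two molecules move as one: of two molecules' translation and rotation only one molecule's is left, and the free energy counts that loss where the electronic energy does not. The 1,3-dioxolan-2-yl member's barrier stands at 12.8 kcal/mol and the cyclopentyl member's at 11.1 kcal/mol in electronic energy: the cyclopentyl member has the lower one, by 1.7 kcal/mol. In free energy the barrier is 22.4 kcal/mol for the 1,3-dioxolan-2-yl member and 20.7 kcal/mol for the cyclopentyl member: the cyclopentyl member has the lower one, by 1.7 kcal/mol. With the change of the kind of energy the 1,3-dioxolan-2-yl member's barrier moves by +9.6 kcal/mol and the cyclopentyl member's by +9.6 kcal/mol: taken as the cyclopentyl member's barrier less the 1,3-dioxolan-2-yl member's, the gap is -1.7 kcal/mol before the change and after, no move to the tenth. For the 212 pairs counted in this class, which 169 reactions make up, a barrier's move has a median size of 10.8 kcal/mol, a gap's move one of 0.3 kcal/mol, and eight of ten gaps move by no more than 0.7 kcal/mol; of the 99 pairs whose gap is called in electronic energy, the order is kept in free energy by 86, turned round by none and too close to call for 13; the count holds this pair too. For a further pair of this class, the gap in free energy is estimated as the gap in electronic energy, plus or minus 0.7 kcal/mol in eight cases of ten; a single barrier is another matter: its median move, 10.8 kcal/mol, is at least twice the gap's, 0.3 kcal/mol; these numbers leave aside how near the harmonic treatment comes to the truth. For this pair the gap's move is 0.0 kcal/mol: within the 0.7 kcal/mol of eight in ten; the cyclopentyl member has the lower barrier in electronic energy and in free energy alike: the order holds.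

How often such an estimate holds was counted on some computed cases of the class; for further cases it may hold less often.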